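`C[C:10]([CH3:5])=[CH:6][CH-:9][N+:4]#[C:1]c1ccc(Br)cc1`

Two bonds have to be dealt with here, H5-C1 to be made and H5-C5 to be broken, in this reaction: `C[C:10]([CH3:5])=[CH:6][CH-:9][N+:4]#[C:1]c1ccc(Br)cc1>>C[C:10](=[CH2:5])/[CH:6]=[CH:9]\[N:4]=[CH:1]\c1ccc(Br)cc1`. The step drawn here, read from left to right, is a [1,6] shift of hydrogen from a methyl group, cis to the dipole on the far carbon of the vinyl group, to the nitrile carbon of a C-vinyl nitrile ylide, giving a 2-azatriene. The reactant is a neutral molecule carrying two formal charges, minus on C9 and plus on N4. C1 is triple-bonded to N4 and bears the para-bromophenyl group. C9 carries one hydrogen and is joined to C6, which also carries one hydrogen and is double-bonded to C10. C10 bears two methyl groups, and C5 is the carbon of the one that holds H5. The reacting atoms form a chain of six, C5, C10, C6, C9, N4 and C1, with H5 on one end of it in the reactant and on the other end in the product. H5 passes from C5 to C1, which leaves C5 as a methylene end and gives C1 one hydrogen beside its aryl group. Along the chain, C5-C10 rises to a double bond, C10-C6 drops to a single bond and C6-C9 rises to a double bond. The triple bond at nitrogen becomes a double bond, and the formal charges are gone. In the product as drawn, C10 and N4 stand cis across C6-C9, and the para-bromophenyl group stands trans to C9 across the double bond at N4. Every structure stays as optimised in the gas phase; a solvent model changes the energy alone; the zero of every barrier is the reactant at its lowest located minimum; the barriers told here are electronic energies, all at B3LYP-D3(BJ)/def2-SVP. This step's barrier stands at 12.5 kcal/mol in the gas phase and at 13.1 kcal/mol in a conductor-like polarizable continuum model of toluene; that makes a shift of +0.6 kcal/mol. With 166 steps of this class counted, the same change of medium shifts the barrier by +0.6 kcal/mol in the median, and by +0.4 kcal/mol to +0.8 kcal/mol in eight of ten; this step, itself counted, lies within that span. As for a further step of this class, the barrier in the gas phase plus 0.6 kcal/mol serves as the estimate of the one in the conductor-like model of toluene; the margin that goes with the estimate is 0.2 kcal/mol (so far does the span reach from its median); no error of a continuum model is in that margin, only the spread of the shift. For the step at hand, 12.5 kcal/mol plus 0.6 kcal/mol gives 13.1 kcal/mol, the very value computed in the conductor-like model of toluene, to the tenth; had nothing been added, 0.6 kcal/mol would lie between the two.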